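Let me read the drawing: `Cl/[CH:1]=[CH:5]/[CH:2]=[CH2:7].COC(=O)C[CH:8]=[O:9]>>COC(=O)C[C@@H:8]1[C@@H:1](Cl)[CH:5]=[CH:2][CH2:7][O:9]1`. Chlorine sits on C1, at one end of the carbon chain. C1 is double-bonded to C5, C5 is joined to C2, and C2 is double-bonded to C7, a methylene end. On the other molecule, C8 is the aldehyde carbon and O9 is its double-bonded oxygen. A methylene stands on C8, and the ester group hangs on that methylene.

As drawn, from left to right, this step is a hetero-Diels-Alder reaction of a diene with a heterodienophile. C1-C8 forms. C7-O9 forms. C7 is tied through C2 and C5 back to C1, so a ring of six atoms closes, with O9 in it. C5-C2 rises to a double bond. C1-C5 drops to a single bond. C2-C7 drops to a single bond. C8-O9 drops to a single bond.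

That settles the bonds. Now the cost. How high is the barrier? What number do I get when the kind of energy changes? What happens to it when the level changes? I fix my counting before I answer. Here the level is ωB97M-V/def2-TZVP//B3LYP-D3(BJ)/def2-SVP in the gas phase, energies are told in electronic energy and a barrier is measured from the separated molecules, save where something else is named. The calculation gives a barrier of 23.0 kcal/mol in electronic energy above the separated molecules at ωB97M-V/def2-TZVP//B3LYP-D3(BJ)/def2-SVP in the gas phase.

That is my starting number. I take the kinds of energy one at a time. Zero-point energy comes in now, and I write down a barrier of 25.6 kcal/mol in electronic energy with zero-point energy above the separated molecules at ωB97M-V/def2-TZVP//B3LYP-D3(BJ)/def2-SVP in the gas phase.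

The enthalpy of activation is the enthalpy of the saddle point minus the enthalpy of the separated molecules. For this step I note a barrier of 24.4 kcal/mol in enthalpy above the separated molecules at ωB97M-V/def2-TZVP//B3LYP-D3(BJ)/def2-SVP in the gas phase.

Then free energy, where I find a barrier of 40.1 kcal/mol in free energy (harmonic, 1 atm) above the separated molecules at ωB97M-V/def2-TZVP//B3LYP-D3(BJ)/def2-SVP in the gas phase. Treating the low modes differently, I reach a barrier of 40.3 kcal/mol in free energy (low modes after Grimme, 1 atm) above the separated molecules at ωB97M-V/def2-TZVP//B3LYP-D3(BJ)/def2-SVP in the gas phase. I switch the standard state and go back to the harmonic treatment, which leaves a barrier of 38.2 kcal/mol in free energy (harmonic, 1 M) above the separated molecules at ωB97M-V/def2-TZVP//B3LYP-D3(BJ)/def2-SVP in the gas phase. With the low modes treated again in that standard state, I land on a barrier of 38.4 kcal/mol in free energy (low modes after Grimme, 1 M) above the separated molecules at ωB97M-V/def2-TZVP//B3LYP-D3(BJ)/def2-SVP in the gas phase.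

That finishes the kinds of energy. I keep the geometries and switch the level. The barrier in electronic energy above the separated molecules in the gas phase, always with the saddle point and the minima on both sides as optimised at B3LYP-D3(BJ)/def2-SVP, comes to 15.4 kcal/mol at B3LYP-D3(BJ)/def2-SVP, 23.3 kcal/mol at M06-2X/def2-TZVP, 14.0 kcal/mol at PBE0-D3(BJ)/def2-SVP, 25.5 kcal/mol at ωB97X-D/def2-TZVP and 23.0 kcal/mol at ωB97M-V/def2-TZVP.

I check each one against the geometry's own level. I take them in turn. Set against B3LYP-D3(BJ)/def2-SVP, M06-2X/def2-TZVP//B3LYP-D3(BJ)/def2-SVP raises the barrier, counted from the separated molecules, by 7.9 kcal/mol; both barriers are in electronic energy in the gas phase. On to the next. Set against B3LYP-D3(BJ)/def2-SVP, PBE0-D3(BJ)/def2-SVP//B3LYP-D3(BJ)/def2-SVP lowers the barrier, counted from the separated molecules, by 1.4 kcal/mol; both barriers are in electronic energy in the gas phase. One remains. Set against B3LYP-D3(BJ)/def2-SVP, ωB97X-D/def2-TZVP//B3LYP-D3(BJ)/def2-SVP raises the barrier, counted from the separated molecules, by 10.1 kcal/mol; both barriers are in electronic energy in the gas phase.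

Where does the step lead? The step has a reaction energy of -23.6 kcal/mol in electronic energy between the minima at the two ends of the path at B3LYP-D3(BJ)/def2-SVP in the gas phase. The step shows a reaction energy of -26.9 kcal/mol in electronic energy between the minima at the two ends of the path at ωB97M-V/def2-TZVP//B3LYP-D3(BJ)/def2-SVP in the gas phase.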